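`C1COC([c:6]2[n:3][n:7][cH:8][n:2][n:11]2)O1.C[C:5]#[CH:9]`

C6 sits in a six-membered ring with four nitrogen atoms and carries a five-membered ring with two oxygen atoms, joined through the carbon atom that lies between those oxygens. C8, the other carbon atom of the six-membered ring, carries a hydrogen. N3 and N11 stand next to C6, while N7 and N2 stand next to C8. The partner `[CH:9]#[C:5]C` has a methyl group on C5 and a hydrogen on C9. The reaction as drawn is `C1COC([c:6]2[n:3][n:7][cH:8][n:2][n:11]2)O1.C[C:5]#[CH:9]>>C[C:5]1=[CH:9][C@@H:8]2[N:7]=[N:3][C@@:6]1(C1OCCO1)[N:11]=[N:2]2`.

The step drawn here, read from left to right, is a Diels-Alder reaction of an azine with an alkyne.

Which bonds does the drawing change? C8-C9 and C6-C5 are the two new bonds. In the drawn product, N7-N3 and N2-N11 are double bonds, and C9-C5 is a double bond.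

From these structures one would expect both new bonds to form in a single passage, through one saddle point with no intermediate. The forecaster reasoned that the nitrogen atoms would draw density from C6 and C8, and that the methyl group on C5 would push density toward C9. The forecaster expected C8-C9 to change before C6-C5, because the groups on C6 and C5 should hold the second bond back. The forecaster judged the alkyne to be unactivated, and it reasoned that the group on C6 would add to the barrier. The forecaster pictured a central transition state, with partial bonds of intermediate length.

From here on, the level is B3LYP-D3(BJ)/def2-SVP in the gas phase, the energies are given in electronic energy and a barrier is counted from the complex of the two partners, unless something else is named. Throughout, by bond order is meant the Wiberg bond order in the IAO basis. The atoms to look at on the path are C8, C9, C6 and C5: 25% into the stretch of the path in which the bonds change, the electronic energy at B3LYP-D3(BJ)/def2-SVP in the gas phase stands at 18.4 kcal/mol above the complex of the two partners; C8-C9 is 2.23 Å long (bond order 0.21), C6-C5 is 2.51 Å long (0.14).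

Where does the transition state lie? The transition state comes at 39% of the stretch of the path in which the bonds change. The blind forecast that the transition state would be central does not hold: judged by how far the bond changes have come at the transition state, 31% on average (under 40% early, over 60% late), the transition state is early; the per cent of the stretch says where it lies on the way, which is another measure.

How high does it stand? The calculation puts the climb at a 23.9 kcal/mol barrier in electronic energy above the complex of the two partners at ωB97M-V/def2-TZVP//B3LYP-D3(BJ)/def2-SVP in the gas phase. On the geometry's own footing there is a 20.9 kcal/mol barrier in electronic energy above the complex of the two partners at B3LYP-D3(BJ)/def2-SVP in the gas phase. The blind forecast of 22.0 kcal/mol for the barrier in electronic energy above the complex of the two partners at B3LYP-D3(BJ)/def2-SVP in the gas phase lies 1.1 kcal/mol over the calculated value and counts as a hit.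

Do the two new bonds change together or one after the other? C8-C9 reaches half of its change at 47% of the stretch of the path in which the bonds change, and C6-C5 reaches half of its change at 60% of that stretch. The blind forecast that C8-C9 would change before C6-C5 along the path has the numbers leaning for it: they put C8-C9 ahead, though not by enough on every measure for a firm call.

How many stages does the path have? The forecast that the path would run in one stage holds: the path runs in one stage.

Again C8-C9 and C6-C5 are the bonds to read: 76% into the stretch of the path in which the bonds change, the electronic energy at B3LYP-D3(BJ)/def2-SVP in the gas phase stands at 4.2 kcal/mol below the complex of the two partners; C8-C9 is 1.61 Å long (bond order 0.90), C6-C5 is 1.96 Å long (0.70).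

From the point at 76% of that stretch the energy has 28.6 kcal/mol yet to fall to the minimum at the product end of the path. The step has a reaction energy that comes to -32.8 kcal/mol in electronic energy between the minima at the two ends of the path at B3LYP-D3(BJ)/def2-SVP in the gas phase.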